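Note to self: read the drawing before any energy. `CC(=O)[C:4]#[N+:9][O-:1]` carries an acetyl group directly on C4: the carbonyl carbon is bonded to C4, and C4 is triple-bonded to N9. N9 bears a formal plus charge and is bonded to O1, which bears a formal minus charge. `COC[C:8]#[CH:7]` is a terminal alkyne: C7 carries one hydrogen, and C8 carries a methoxymethyl group, with its methylene carbon bonded to C8 and the ether oxygen on that methylene. The whole step as drawn: `CC(=O)[C:4]#[N+:9][O-:1].COC[C:8]#[CH:7]>>COC[c:8]1[c:4](C(C)=O)[n:9][o:1][cH:7]1`. As drawn, from left to right, this step is a 1,3-dipolar cycloaddition of a nitrile oxide to an alkyne.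

Each molecule brings two reacting ends: C4 and O1 from the nitrile oxide, C8 and C7 from the alkyne. N9 stands between C4 and O1 and takes no new bond. Two bonds form, and both join the two molecules. C4, the carbon with the acetyl group, bonds to C8, the alkyne carbon with the methoxymethyl group: that is C4-C8. O1 bonds to C7, the alkyne carbon with the hydrogen: that is O1-C7. The triple bond C8-C7 drops to a double bond, and the triple bond C4-N9 drops to a double bond. At the saddle point, C4, N9, O1, C7 and C8 form a ring of five atoms. The carbonyl group and the ether oxygen take part in no bond change as drawn. The product has a new five-membered ring. In it C4 bears the acetyl group, C8 the methoxymethyl group and C7 its hydrogen, and the formal charges on N9 and O1 are gone.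

Counted from the separated molecules: electronic energies, gas phase, geometries from B3LYP-D3(BJ)/def2-SVP throughout. The barrier of this step: 14.4 kcal/mol at M06-2X/def2-TZVP; 11.9 kcal/mol at ωB97M-V/def2-TZVP; the move, -2.5 kcal/mol. Eight of ten of the 107 steps of its class computed alike show a move between -3.8 kcal/mol and -1.5 kcal/mol, with a median of -2.9 kcal/mol: this step lies inside that span. What to allow for on a next step of this class computed alike: 1.4 kcal/mol around the barrier at M06-2X/def2-TZVP with the class's median added, as in eight of ten or more of these steps. This step's own sum, 11.5 kcal/mol, misses its barrier at ωB97M-V/def2-TZVP by 0.4 kcal/mol: within the allowance.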